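`CC[N+:1](=[CH2:7])[O-:8].FC(F)[C:6]1=[CH:3]CCC1`

Look first at the ring of five atoms in which the bonds change, C7, N1, O8, C6 and C3, and read it from the reaction as drawn: `CC[N+:1](=[CH2:7])[O-:8].FC(F)[C:6]1=[CH:3]CCC1>>CC[N:1]1[CH2:7][C@H:3]2CCC[C@@:6]2(C(F)F)[O:8]1`. As drawn, from left to right, this step is a 1,3-dipolar cycloaddition of a nitrone to an alkene. The group on the reacting carbon of the ring sits under the dipole's middle atom, and the ring that holds the reacting double bond points away from that atom. Now read the two partners. In the nitrone, C7 is the methylene end, N1 carries the ethyl group and a formal positive charge, and O8 carries a formal negative charge. The alkene partner is a carbon ring of five atoms with a difluoromethyl group. That group stands on C6, and C3 carries a hydrogen. Two bonds form, C7-C3 and O8-C6. C7-N1 drops to a single bond, and C3-C6 drops to a single bond too.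

How high is the barrier of this step? Is that one number or several, and what changes when you change the kind of energy? Start from one convention: here the level is ωB97M-V/def2-TZVP//B3LYP-D3(BJ)/def2-SVP in the gas phase, energies are told in electronic energy and a barrier is measured from the separated molecules, save where something else is named. The calculation gives the step a 9.9 kcal/mol barrier at ωB97M-V/def2-TZVP//B3LYP-D3(BJ)/def2-SVP in the gas phase, in electronic energy, above the separated molecules.

What comes of the zero-point energy? You now read an 11.3 kcal/mol barrier at ωB97M-V/def2-TZVP//B3LYP-D3(BJ)/def2-SVP in the gas phase, in electronic energy with zero-point energy, above the separated molecules. Enthalpy is next, and there you find a 10.7 kcal/mol barrier at ωB97M-V/def2-TZVP//B3LYP-D3(BJ)/def2-SVP in the gas phase, in enthalpy, above the separated molecules. The free energy of activation is the difference in free energy between the saddle point and the separated molecules, at a chosen temperature and standard state. The first value of this kind is a 24.5 kcal/mol barrier at ωB97M-V/def2-TZVP//B3LYP-D3(BJ)/def2-SVP in the gas phase, in free energy (harmonic, 1 atm), above the separated molecules. And the low modes? The step then shows a 25.1 kcal/mol barrier at ωB97M-V/def2-TZVP//B3LYP-D3(BJ)/def2-SVP in the gas phase, in free energy (low modes after Grimme, 1 atm), above the separated molecules. What about the standard state? Here you have a 22.6 kcal/mol barrier at ωB97M-V/def2-TZVP//B3LYP-D3(BJ)/def2-SVP in the gas phase, in free energy (harmonic, 1 M), above the separated molecules. Its partner is a 23.2 kcal/mol barrier at ωB97M-V/def2-TZVP//B3LYP-D3(BJ)/def2-SVP in the gas phase, in free energy (low modes after Grimme, 1 M), above the separated molecules.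

Now keep the geometries and change the method. What does each one give? With the saddle point and the minima on both sides kept as optimised at B3LYP-D3(BJ)/def2-SVP, the barrier in electronic energy above the separated molecules in the gas phase comes to 3.4 kcal/mol at B3LYP-D3(BJ)/def2-SVP, 3.2 kcal/mol at B3LYP-D3(BJ)/6-31G(d), 2.5 kcal/mol at PBE0-D3(BJ)/def2-SVP, 8.7 kcal/mol at PBE0-D3(BJ)/def2-TZVP and 9.9 kcal/mol at ωB97M-V/def2-TZVP. Take each against the geometry's own level. First, in electronic energy in the gas phase, the change from B3LYP-D3(BJ)/def2-SVP to B3LYP-D3(BJ)/6-31G(d)//B3LYP-D3(BJ)/def2-SVP moves the barrier, counted from the separated molecules, by 0.2 kcal/mol: the two values count as about the same. Next, in electronic energy in the gas phase, the change from B3LYP-D3(BJ)/def2-SVP to PBE0-D3(BJ)/def2-SVP//B3LYP-D3(BJ)/def2-SVP moves the barrier, counted from the separated molecules, by 0.9 kcal/mol: the two values count as about the same. Then, in electronic energy in the gas phase, the change from B3LYP-D3(BJ)/def2-SVP to PBE0-D3(BJ)/def2-TZVP//B3LYP-D3(BJ)/def2-SVP raises the barrier, counted from the separated molecules, by 5.3 kcal/mol.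

Where does the step lead? It ends at `CCN1C[C@H]2CCC[C@@]2(C(F)F)O1`. The step has a -31.3 kcal/mol reaction energy at ωB97M-V/def2-TZVP//B3LYP-D3(BJ)/def2-SVP in the gas phase, in electronic energy, between the minima at the two ends of the path. It shows a -25.9 kcal/mol reaction energy at B3LYP-D3(BJ)/def2-SVP in the gas phase, in electronic energy, between the minima at the two ends of the path.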